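Question: how does `Nc1cc[nH]c1` close to the bicyclic isomer `NC1=CC2NC12`, how high is the barrier, and where on the path does the transition state lie?

Start with the drawn structures. In the labelled reactant `N[c:9]1[cH:1][cH:7][nH][cH:5]1` a five-membered ring holds four carbons and one nitrogen that bears a hydrogen. C5 and C7 are the two carbons bonded to that ring nitrogen. C9 carries the amino group and is bonded to C5 and to C1, and C1 is bonded to C7. In the product `N[C:9]1=[CH:1][CH:7]2N[CH:5]12` the new bond C5-C7 forms. It splits the old ring into a three-membered ring of C5, C7 and the nitrogen and a four-membered ring of C9, C1, C7 and C5. The amino group stays on C9, next to the remaining double bond. No atom leaves and no hydrogen moves.

What would one expect from these structures alone? The forecaster reasoned that the delocalised ring system of the reactant would be given up entirely. It reasoned that the small fused rings should make the product very costly as well. The amino group on C9 was expected to ease the closure somewhat by pushing electron density toward C1. The forecaster thought that the ring nitrogen would give no such help. The forecaster assumed that the reverse opening would cost far less than the forward closure, so that the forward barrier should be the product's height plus that smaller amount. The forecaster inferred from so costly a product that the transition state should look like it and would therefore be late. With a single bond forming, the forecaster pictured a path that would go up and come down smoothly in one stage.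

Now to the calculation, with two conventions. For the energies, energies are given in electronic energy at B3LYP-D3(BJ)/def2-SVP in the gas phase, unless something else is named, and a barrier is counted from the minimum at the reactant end of the path. For the bonding, by bond order is meant the Wiberg bond order in the IAO basis.

The thing to watch along the path is the distance between C5 and C7. Near the reactant end of the bond-changing stretch, at 5% of the stretch of the path in which the bonds change the electronic energy at B3LYP-D3(BJ)/def2-SVP in the gas phase is 96.7 kcal/mol above the minimum at the reactant end of the path, with C5-C7 at 2.11 Å (bond order 0.25). The top of the path comes out as a 99.8 kcal/mol barrier in electronic energy above the minimum at the reactant end of the path at B3LYP-D3(BJ)/def2-SVP in the gas phase. Single points on the same geometries yield a 97.6 kcal/mol barrier in electronic energy above the minimum at the reactant end of the path at ωB97M-V/def2-TZVP//B3LYP-D3(BJ)/def2-SVP in the gas phase. On the height, the blind forecast of 68.0 kcal/mol for the barrier in electronic energy above the minimum at the reactant end of the path at B3LYP-D3(BJ)/def2-SVP in the gas phase lies 31.8 kcal/mol under the calculated value.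

Where does the top lie? The transition state lies at 25% of the stretch of the path in which the bonds change. The blind forecast that the transition state would be late does not hold: judged by how far the bond changes have come, the transition state is central.

Look next at the same carbon pair on the product side of the top, where at 73% of the stretch of the path in which the bonds change the electronic energy at B3LYP-D3(BJ)/def2-SVP in the gas phase is 87.4 kcal/mol above the minimum at the reactant end of the path, with C5-C7 at 1.72 Å (bond order 0.86). As for the shape of the profile, the blind forecast that the path would run in one stage holds: the path has a single stage.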